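`CO[C:6]1=[C:9](c2ccccn2)[CH2:4][N:5]=[N:7][CH2:3]1>>CO[C:6]([C:9](c1ccccn1)=[CH2:4])=[CH2:3].[N:5]#[N:7]`

`CO[C:6]1=[C:9](c2ccncc2)[CH2:4][N:5]=[N:7][CH2:3]1>>CO[C:6]([C:9](c1ccncc1)=[CH2:4])=[CH2:3].[N:5]#[N:7]`

The pair shown is made of two reactions of a single class: each time, from left to right as drawn, a retro-Diels-Alder loss of dinitrogen from a 3,6-dihydropyridazine to a diene.

One thing differs between the two structures: where the nitrogen of the pyridine ring stands relative to the link to C9. In the 2-pyridyl member, the ring carbon bonded to C9 has that nitrogen as its direct neighbour; in the 4-pyridyl member, the nitrogen stands opposite that ring carbon. Left-hand side, each time: one molecule, a six-membered ring of C3, N7, N5, C4, C9 and C6, with a methoxy group on C6, the pyridyl group on C9, and double bonds C9-C6 and N7-N5. Right-hand side, each time: two molecules, dinitrogen made of N5 and N7, and an open-chain diene running C3, C6, C9, C4. The bond changes are identical in both members. C4-N5 and C3-N7 break, and the ring opens. C4-C9 rises to a double bond, and so does C6-C3. C9-C6 drops to a single bond. N7-N5 rises to a triple bond. The pyridyl group sits directly on C9, an atom whose bonds change: a ring atom on the left, an inner carbon of the diene on the right.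

Reactants and products keep the structures optimised at B3LYP-D3(BJ)/def2-SVP, at whichever level their energy is computed; right-hand side less left-hand side, taken between the separate, relaxed molecules of the two sides: that is either member's reaction energy; what is compared throughout is the electronic reaction energy in the gas phase; lower means more negative or less positive, and a lower member is named only where the two differ by more than 1.0 kcal/mol. At B3LYP/def2-SVP the reaction energy of the 2-pyridyl member is -33.8 kcal/mol and that of the 4-pyridyl member -37.0 kcal/mol; the two differ by 3.2 kcal/mol, with the 4-pyridyl member the lower. The 2-pyridyl member's reaction energy at B3LYP-D3(BJ)/def2-SVP amounts to -30.1 kcal/mol, the 4-pyridyl member's to -33.4 kcal/mol: a difference of 3.3 kcal/mol, and the 4-pyridyl member lies lower. Run the 4-pyridyl member's reaction forwards and the 2-pyridyl member's backwards, on paper: the energy of that exchange is the 4-pyridyl member's reaction energy less the 2-pyridyl member's. The 2-pyridyl member's reaction energy shifts by +3.7 kcal/mol between B3LYP/def2-SVP and B3LYP-D3(BJ)/def2-SVP; the 4-pyridyl member's shifts by +3.6 kcal/mol; that takes the difference from -3.2 kcal/mol to -3.3 kcal/mol: a change of 0.1 kcal/mol. The count for this class covers 315 pairs built from 253 reactions: 0.4 kcal/mol is the median size of a difference's change, 4.3 kcal/mol that of a reaction energy's shift; in eight pairs out of ten the change is 0.9 kcal/mol or less; a lower member is named at B3LYP/def2-SVP in 237 pairs; at B3LYP-D3(BJ)/def2-SVP that member stays lower in 217, gives way in none, and the call is too close in 20; this pair is one of the pairs counted for the class. If a pair is a new one of this class, take the difference at B3LYP-D3(BJ)/def2-SVP to be its value at B3LYP/def2-SVP: within 0.9 kcal/mol of that value eight times out of ten; the lower member stays the lower in 217 of 237 pairs that can be ranked; a difference changes by 0.4 kcal/mol in the median, a reaction energy on its own shifts by 4.3 kcal/mol: at least twice as much; the accuracy of either level is not what these counts test. In this pair the difference changes by 0.1 kcal/mol, within the rule's 0.9 kcal/mol; the 4-pyridyl member stays the lower member, at B3LYP/def2-SVP and at B3LYP-D3(BJ)/def2-SVP.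

How often such an estimate holds was counted on some computed cases of the class; for further cases it may hold less often.

With the geometries unchanged, a better level, ωB97M-V/def2-TZVP, gives reaction energies of -38.1 kcal/mol for the 2-pyridyl member and -40.3 kcal/mol for the 4-pyridyl member.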